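How do I work through this step from its structures, and what should I allow for on the barrier of a next step like it?

Start with what sits on the reacting atoms. In `C1CC[S:1]C1`, S1 is a member of a five-membered ring of four carbons and one sulfur. It has a methylene group on either side and bears no oxygen. In `C[C:5](=[O:3])[O:6][OH:2]`, C5 carries a methyl group, a double bond to O3 and a single bond to O6. O6 is joined to O2 in the peroxide link, and O2 carries H2, the hydrogen at the end of the chain. The reaction as drawn is `C1CC[S:1]C1.C[C:5](=[O:3])[O:6][OH:2]>>C1CC[S:1](=[O:2])C1.C[C:5]([OH:3])=[O:6]`.

As drawn, from left to right, this step is an oxidation of a sulfide or thiophene at sulfur by a peracid.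

Now go through the six bonds that change, taking the oxygen O2 as your starting point. It has two bonds in the peracid, and it loses both: O2-O6 breaks and O2-H2 breaks. Its new partner is the sulfur, as S1-O2 forms. H2 does not leave the acid's oxygen atoms, because H2-O3 forms at the oxygen that was drawn as the carbonyl oxygen. That leaves the two bonds at C5. C5-O3 drops to a single bond, and O6-C5 rises to a double bond. The products are `[O:2]=[S:1]1CCCC1`, whose ring now has an oxygen on its sulfur, and `C[C:5](=[O:6])[OH:3]`, whose new hydroxyl group is O3 with the former H2.

Barriers from the separated molecules, in electronic energy, in the gas phase, on geometries optimised at B3LYP-D3(BJ)/def2-SVP. 2.8 kcal/mol at B3LYP-D3(BJ)/def2-SVP, 14.4 kcal/mol at ωB97M-V/def2-TZVP: this step's barrier moves by +11.6 kcal/mol between the two. Its class, 56 steps computed alike, has a median of +10.6 kcal/mol for that change, with eight of ten from +9.7 kcal/mol to +12.2 kcal/mol: this step lies inside that span. Add the class's median to a barrier at B3LYP-D3(BJ)/def2-SVP: in eight of ten or more of these steps the sum lay within 1.6 kcal/mol of the barrier at ωB97M-V/def2-TZVP; on a next step of the class allow for as much. Held against this step: the sum, 13.4 kcal/mol, lies 1.0 kcal/mol from the barrier at ωB97M-V/def2-TZVP, 14.4 kcal/mol: inside the allowance.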